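Notes to self on one tetrazole. Start at the reactant end of the path, before any bond has started to change. The whole step as drawn: `COC(=O)[c:2]1[n:3][n:1][n:7](-c2ccoc2)[n:8]1>>COC(=O)[C:2]#[N+:8][N-:7]c1ccoc1.[N:3]#[N:1]`. As drawn, from left to right, this step is a loss of dinitrogen from a 2,5-disubstituted tetrazole to a nitrile imine.

Back to the left-hand side, `COC(=O)[c:2]1[n:3][n:1][n:7](-c2ccoc2)[n:8]1`, and walk round the ring atom by atom. The ring has five members: one carbon, C2, and four nitrogens, N3, N1, N7 and N8. Going round, C2 is bonded to N3, N3 to N1, N1 to N7, N7 to N8, and N8 back to C2. Two ring atoms carry a group, C2 and N7, and they are not neighbours: N8 lies between them on one side, N3 and N1 on the other. C2 bears a methyl ester. The ring carbon is bonded directly to the carbonyl carbon, and that carbon holds the carbonyl oxygen and the methoxy group. N7 bears a furan ring, joined through a beta carbon of the furan, so a ring nitrogen of the tetrazole is bonded directly to a ring carbon of the furan. N3, N1 and N8 carry no group at all.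

Now the changes. Two bonds break, both in the ring: C2-N3 and N7-N1. Cutting both lifts N3 and N1 out of the ring as one unit, still bonded to each other. That unit leaves as `[N:3]#[N:1]`, and N1-N3 is drawn there as a triple bond. What stays behind is an open chain running from C2 through N8 to N7, `COC(=O)[C:2]#[N+:8][N-:7]c1ccoc1`. In that drawn product C2-N8 is a triple bond, N8 carries a formal positive charge and N7 a formal negative charge. The ester stays on C2 and the furan stays on N7, so the chain has the ester at one end and the furan at the other. As drawn, the ring opens and nothing new closes: one molecule goes in and two come out. Each of C2, N3, N1, N7 and N8 stands at an end of a bond that changes.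

A bond's progress is the share made of its change in Wiberg bond order from end to end of the path; the energies, electronic, in the gas phase, at B3LYP-D3(BJ)/def2-SVP, count from the minimum at the reactant end of the path. This step's barrier is 35.3 kcal/mol and its reaction energy +14.6 kcal/mol. At the saddle point C2-N3 measures 1.79 Å (bond order 0.49) and N7-N1 measures 2.38 Å (bond order 0.20). At the saddle point the two breaking bonds have come 74% of their way on the mean; its class, 278 steps computed alike, has a median of 68%, with eight of ten from 67% to 71%: this step lies over the upper end of that span. Of these steps the half with a reaction energy of +19.6 kcal/mol or under has its saddle points at a median of 68%, the other half at 68%: within a point of each other: in this class the two halves do not part; this step is of the less uphill half. Three classes computed alike, in the order of their median reaction energies, each with that median and with the median of how far the bonds have come at its saddle points: a 1,3-dipolar cycloaddition of a nitrile oxide to an alkene, 1,479 steps: -34.6 kcal/mol, 26%; a [2+2] cycloaddition of a ketene with an alkene to a cyclobutanone, 53 steps: -28.4 kcal/mol, 41%; this step's class, 278 steps: +19.6 kcal/mol, 68%. On a next step of this step's class allow for 3 points to either side of the class's median: eight of ten or more of its steps lie within that. At the more reliable ωB97M-V/def2-TZVP the median reaction energy for the 1,3-dipolar cycloaddition of a nitrile oxide to an alkene would be about -45 kcal/mol in place of -34.6 kcal/mol.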